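`C[S@:5](=[O:7])[CH2:8][CH2:2]c1ccccn1`

H2-O7, H2-C2, C8-S5 and C2-C8 are the bonds to keep an eye on in this reaction: `C[S@:5](=[O:7])[CH2:8][CH2:2]c1ccccn1>>C[S:5][OH:7].c1ccc([CH:2]=[CH2:8])nc1`. As drawn, from left to right, this step is a sulfoxide syn elimination.

Reading from the left, the starting material `C[S@:5](=[O:7])[CH2:8][CH2:2]c1ccccn1` is a short chain with a sulfoxide at one end and a pyridine ring at the other. S5 carries three groups as drawn: a methyl group, the oxygen O7 on a double bond, and the methylene carbon C8. The drawing also gives S5 a defined configuration, so this is one stereoisomer at sulfur. C8 is joined to a second methylene carbon, C2, and C2 is attached directly to the pyridine ring, at the ring carbon next to the ring nitrogen. That puts the nitrogen two bonds from C2. The ring itself has six atoms, five carbons and one nitrogen. H2 is one of the two hydrogens on C2. No formal charges are drawn anywhere.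

On the right stand two molecules, so one molecule goes in and two come out. The first, `C[S:5][OH:7]`, is methanesulfenic acid: S5 with its methyl group and a single bond to O7, and the former H2 now sitting on O7. The second, `[CH2:8]=[CH:2]c1ccccn1`, is the alkene: C2 and C8 are joined by a double bond, the pyridine ring is still on C2, and C8 is a methylene end.

Now the bookkeeping. H2-O7 forms, and that is the one new bond. H2-C2 breaks, and C8-S5 breaks, so two bonds go. C2-C8 rises to a double bond. Put in plain terms, H2 travels from carbon C2 to the sulfoxide oxygen O7, while S5 gives up its bond to C8. The sulfur keeps its methyl group and O7, and it ends with two groups in place of three, so the stereocentre at S5 is gone from the product. The pyridine ring on C2 and the methyl group on S5 come through with their connections intact.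

Energies are electronic, at B3LYP-D3(BJ)/def2-SVP in the gas phase, counted from the minimum at the reactant end of the path; how far a bond has come means the share made of its change in Wiberg bond order between the path's two ends. 21.6 kcal/mol is the barrier, +3.4 kcal/mol the reaction energy. The saddle point has H2-O7 at 1.24 Å (bond order 0.45), H2-C2 at 1.38 Å (bond order 0.42) and C8-S5 at 2.26 Å (bond order 0.52). 50%: so far, on the mean, the three forming and breaking bonds have come at the saddle point; over 67 steps of the class, computed alike, the median is 50%, and the middle eight tenths run from 49% to 52%: this step lies at that median. Up to a reaction energy of +1.4 kcal/mol, their median, these steps make up the half with the lower reaction energies, with saddle points at a median of 50%; the other half at 51%: within a point of each other: in this class the two halves do not part; this step is of the half with the higher reaction energies. Three classes computed alike, in the order of their median reaction energies, each with that median and with the median of how far the bonds have come at its saddle points: a 1,3-dipolar cycloaddition of a nitrile ylide to an alkene, 168 steps: -61.8 kcal/mol, 23%; a rearrangement of an isocyanide to a nitrile, 195 steps: -19.3 kcal/mol, 61%; this step's class, 67 steps: +1.4 kcal/mol, 50%. A next step of this step's class has 2 points to allow for around the class's median: eight of ten or more of its steps keep within that. Oxidised sulfur needs a larger basis than def2-SVP. With the geometries unchanged, a better level, ωB97M-V/def2-TZVP, gives this step a barrier of 32.4 kcal/mol and a reaction energy of +13.8 kcal/mol. At ωB97M-V/def2-TZVP the median reaction energy for this step's class would be about +10 kcal/mol in place of +1.4 kcal/mol. At ωB97M-V/def2-TZVP the median reaction energy for the 1,3-dipolar cycloaddition of a nitrile ylide to an alkene would be about -70 kcal/mol in place of -61.8 kcal/mol.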